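A forecaster had the structures, the bonds that change, the level, the medium and the question, while every number of the calculation stayed hidden from it. The reaction as drawn is `F/[CH:2]=[CH:5]/[CH:8]=[CH2:7].C[C:6](C=O)=[CH2:9]>>C[C@@:6]1(C=O)[C@@H:2](F)[CH:5]=[CH:8][CH2:7][CH2:9]1`. The step drawn here, read from left to right, is a Diels-Alder reaction. Partner A is `[CH2:7]=[CH:8]/[CH:5]=[CH:2]/F`, which bears C2, C5, C7 and C8, and partner B is `[CH2:9]=[C:6](C)C=O`, which bears C6 and C9. In the drawing, C2 bears the fluorine, C6 bears the methyl group and the formyl group, and C7 and C9 are methylene ends. C7-C9 and C2-C6 are the two new bonds, and they close a six-membered ring. C8-C5 rises to a double bond, while C7-C8, C5-C2 and C9-C6 drop to single bonds.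

From these structures the forecaster reasoned that the formyl group would drain electron density from the alkene of partner B. That drain should make C9 the more electrophilic end. The forecaster assumed that the fluorine would donate lone-pair density into the diene and concentrate nucleophilic character at the remote terminus C7. C7-C9 should therefore be well developed at the transition state, while C2-C6 should lag. The forecaster argued that repulsion between the fluorine on C2 and the two groups on C6 would push C2-C6 out to a long separation. The forecaster expected polarization between the two partners to lower the barrier against unsubstituted molecules. It judged that the s-cis aldehyde conformer would cost some energy and that a quaternary centre next to the fluorinated carbon would add to the climb. From these items the forecaster inferred its figure for the barrier from the separated molecules. The forecaster reasoned that the longer contact would be barely begun and the diene not strongly reorganized, so the transition state should lie on the early side of the path.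

The optimised saddle point has a single imaginary frequency of 425i cm-1. Between the two methylene ends it shows a C7-C9 distance of 2.05 Å at the transition state. The forecast of 2.15 Å for C7-C9 came out 0.10 Å too long, which counts as a hit. The other new bond, between C2 and C6, shows a C2-C6 distance of 2.62 Å; the forecast of 2.60 Å for C2-C6 came out 0.02 Å too short, which counts as a hit. The finished ring has a C7-C9 distance of 1.54 Å at the product end of the path and a C2-C6 distance of 1.56 Å.

Bond orders are Wiberg bond orders in the IAO basis and charges are IAO charges, at B3LYP-D3(BJ)/def2-SVP. The two new bonds show a C7-C9 bond order of 0.46 at the transition state and a C2-C6 bond order of 0.18. C7-C9 has made 46% of its change in bond order, and C2-C6 has made 20% of its change in bond order. On average the two forming bonds stand at 33% of their change in bond order, with a synchronicity of 0.60 at the transition state. The diene chain of partner A has a C8-C5 bond order of 1.34 at the transition state, a C7-C8 bond order of 1.45 and a C5-C2 bond order of 1.54. The alkene of partner B has a C9-C6 bond order of 1.42. The blind forecast that the transition state would be early holds: this is an early transition state. Along the path the bonds change in one stage, and along the path C2-C6 lags behind C7-C9. C7-C9 makes up 81% of the stretching of the two forming bonds in the imaginary mode.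

Energies come next. Unless the sentence names something else, read every energy as electronic energy at ωB97M-V/def2-TZVP on geometries from B3LYP-D3(BJ)/def2-SVP in the gas phase and every barrier as measured from the separated molecules. Partner A brings the HOMO of partner A at -6.5 eV at B3LYP-D3(BJ)/def2-SVP and the LUMO of partner A at -0.9 eV at B3LYP-D3(BJ)/def2-SVP. Partner B brings the HOMO of partner B at -7.1 eV at B3LYP-D3(BJ)/def2-SVP and the LUMO of partner B at -1.9 eV at B3LYP-D3(BJ)/def2-SVP. The gap from the HOMO of partner B to the LUMO of partner A at B3LYP-D3(BJ)/def2-SVP, 6.2 eV, is larger than the gap from the HOMO of partner A to the LUMO of partner B at B3LYP-D3(BJ)/def2-SVP, 4.6 eV. Partner A has given up 0.12 e of charge at the transition state, and partner B has taken up 0.12 e of charge at the transition state. Over the whole step the calculation has a reaction energy that comes to -43.9 kcal/mol between the separate, relaxed molecules of the two sides, in electronic energy at ωB97M-V/def2-TZVP//B3LYP-D3(BJ)/def2-SVP in the gas phase. The climb to the saddle point can be split by partner: the 16.4 kcal/mol of electronic energy to distort partner A, the 12.9 kcal/mol of electronic energy to distort partner B and the electronic interaction energy of -17.8 kcal/mol between them add up to the barrier of 11.5 kcal/mol in electronic energy above the separated molecules at B3LYP-D3(BJ)/def2-SVP in the gas phase. The barrier itself comes out as a barrier of 19.4 kcal/mol above the separated molecules, in electronic energy at ωB97M-V/def2-TZVP//B3LYP-D3(BJ)/def2-SVP in the gas phase. The blind forecast of 24.0 kcal/mol for the barrier in electronic energy above the separated molecules at ωB97M-V/def2-TZVP//B3LYP-D3(BJ)/def2-SVP in the gas phase came out 4.6 kcal/mol too high.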